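Start with the drawing: `C[S:4]Cc1ccoc1.C[CH2:2][Cl:3]>>C[S@+:4](Cc1ccoc1)[CH2:2]C.[Cl-:3]`. Sulfur S4 carries a methyl group and a methylene group, and that methylene leads on to a furan ring. The ring has five atoms, one of them oxygen. The methylene joins it at a ring carbon with no bond to that oxygen. In the other molecule, C2 is a methylene carbon with a methyl group on one side and chlorine Cl3 on the other. The bond S4-C2 forms and C2-Cl3 breaks. Two neutral molecules stand on the left. On the right stand a chloride anion and a cation whose sulfur bears three carbon groups: the methyl, the methylene of the furan side and the new ethyl group. The step drawn here, read from left to right, is a bimolecular alkylation of a sulfide by an alkyl halide to a sulfonium salt.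

The forecaster reasoned that a chloride on an unactivated primary carbon would be a poor electrophile for a neutral sulfur. It thought the ethyl group would offer no conjugative help at the transition state. It expected the furan ring to pull a little electron density from S4 and to leave the sulfur a modest nucleophile. The forecaster concluded that this pairing would set the height of the barrier. On the energy of the whole change, it reasoned that the new sulfur-carbon bond would be weaker than the carbon-chlorine bond lost. It judged that solvation of the two ions would only partly pay for separating the charges. The forecaster expected the products to end above the starting molecules.

Now the energies: unless something else is named, an energy here is an electronic energy at ωB97M-V/def2-TZVP on geometries from B3LYP-D3(BJ)/ma-def2-SVP (with p functions on hydrogen) in a conductor-like polarizable continuum model of acetonitrile, and a barrier is counted from the separated molecules; the geometries were optimised in that medium too. The calculation finds a barrier of 22.5 kcal/mol in electronic energy above the separated molecules at ωB97M-V/def2-TZVP//B3LYP-D3(BJ)/ma-def2-SVP (with p functions on hydrogen) in a conductor-like polarizable continuum model of acetonitrile. The blind forecast of 26.0 kcal/mol for the barrier in electronic energy above the separated molecules at ωB97M-V/def2-TZVP//B3LYP-D3(BJ)/ma-def2-SVP (with p functions on hydrogen) in a conductor-like polarizable continuum model of acetonitrile lies 3.5 kcal/mol over the calculated value.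

Anyone reading that barrier should next ask which method stands behind it. On the geometries optimised at B3LYP-D3(BJ)/ma-def2-SVP (with p functions on hydrogen), the saddle point's and those of the minima on both sides, the barrier in electronic energy above the separated molecules in a conductor-like polarizable continuum model of acetonitrile comes to 13.4 kcal/mol at B3LYP-D3(BJ)/ma-def2-SVP (with p functions on hydrogen), 15.9 kcal/mol at B3LYP-D3(BJ)/def2-TZVP, 19.7 kcal/mol at PBE0-D3(BJ)/def2-TZVP, 22.6 kcal/mol at ωB97X-D/def2-TZVP and 22.5 kcal/mol at ωB97M-V/def2-TZVP.

Last comes the medium, tried three ways on one set of geometries. Going from the gas phase to a conductor-like polarizable continuum model of dichloromethane at B3LYP-D3(BJ)/ma-def2-SVP (with p functions on hydrogen), both on the geometries optimised in a conductor-like polarizable continuum model of acetonitrile, in electronic energy, lowers the barrier, counted from the separated molecules, by 10.0 kcal/mol. Next, going from the gas phase to a conductor-like polarizable continuum model of acetonitrile at B3LYP-D3(BJ)/ma-def2-SVP (with p functions on hydrogen), both on the geometries optimised in a conductor-like polarizable continuum model of acetonitrile, in electronic energy, lowers the barrier, counted from the separated molecules, by 11.3 kcal/mol. Finally, going from the gas phase to a conductor-like polarizable continuum model of water at B3LYP-D3(BJ)/ma-def2-SVP (with p functions on hydrogen), both on the geometries optimised in a conductor-like polarizable continuum model of acetonitrile, in electronic energy, lowers the barrier, counted from the separated molecules, by 11.6 kcal/mol.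

Where does the step lead? The path ends on a reaction energy in electronic energy between the minima at the two ends of the path at ωB97M-V/def2-TZVP//B3LYP-D3(BJ)/ma-def2-SVP (with p functions on hydrogen) in a conductor-like polarizable continuum model of acetonitrile that comes to -3.5 kcal/mol. It also carries a reaction energy in electronic energy between the minima at the two ends of the path at B3LYP-D3(BJ)/ma-def2-SVP (with p functions on hydrogen) in a conductor-like polarizable continuum model of acetonitrile that comes to -7.4 kcal/mol. The step further has a reaction energy in electronic energy between the separate, relaxed molecules of the two sides at ωB97M-V/def2-TZVP//B3LYP-D3(BJ)/ma-def2-SVP (with p functions on hydrogen) in a conductor-like polarizable continuum model of acetonitrile that comes to -0.8 kcal/mol. The blind forecast of 4.0 kcal/mol for the reaction energy in electronic energy between the separate, relaxed molecules of the two sides at ωB97M-V/def2-TZVP//B3LYP-D3(BJ)/ma-def2-SVP (with p functions on hydrogen) in a conductor-like polarizable continuum model of acetonitrile lies 4.8 kcal/mol over the calculated value.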